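Which bonds have to be made here, and which have to go, atom by atom? You read that off the reaction as drawn: `O=[C:6]=[CH:5]Br.CC(C)(C)[CH:3]=[O:1]>>CC(C)(C)[C@@H:3]1[C@H:5](Br)[C:6](=O)[O:1]1`. As drawn, from left to right, this step is a [2+2] cycloaddition of a ketene with a carbonyl compound to a beta-lactone.

Two bonds form: C5-C3 forms between two carbons, and C6-O1 forms between a carbon of the ketene and the oxygen of the aldehyde. Which bonds are gone? As drawn, no atom leaves its partner: C5-C6 drops to a single bond, and C3-O1 drops to a single bond. Now take each molecule in turn. On the left you have `O=[C:6]=[CH:5]Br`, a bromoketene: C6 is the central carbon, with a double bond to the unlabelled oxygen, and C5 carries one hydrogen and the bromine. Beside it stands `CC(C)(C)[CH:3]=[O:1]`, an aldehyde: C3 carries one hydrogen and a tert-butyl group, and O1 is its carbonyl oxygen. What do you get on the right? You get `CC(C)(C)[C@H:3]1[O:1][C:6](=O)[C@H:5]1Br`, a four-membered ring that contains one oxygen. Its atoms run O1, C3, C5, C6 and back to O1, and C6 is a carbonyl carbon. Both C3 and C5 are stereocentres here, each with its configuration drawn.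

Electronic energies in the gas phase are used throughout; a reaction energy is the difference between the separate, relaxed molecules of the two sides; only the level of the energy changes: the geometries are those of B3LYP-D3(BJ)/def2-SVP. At B3LYP/def2-SVP this step's reaction energy is -26.8 kcal/mol; at B3LYP-D3(BJ)/def2-SVP it is -34.0 kcal/mol: the reaction energy shifts by -7.2 kcal/mol. Over 383 counted steps of this class, the shift has a median of -5.6 kcal/mol, eight of ten from -7.2 kcal/mol to -4.3 kcal/mol; this step is among those counted and lies at the lower end of that span. For a further step in this class, take 5.6 kcal/mol off its reaction energy at B3LYP/def2-SVP to estimate the one at B3LYP-D3(BJ)/def2-SVP, with a margin of 1.6 kcal/mol, that span's farthest reach from its median; it is the shift's spread that the margin measures: how near either level comes to the true value is another matter. This step by the rule: -26.8 kcal/mol less 5.6 kcal/mol comes to -32.4 kcal/mol; the value computed at B3LYP-D3(BJ)/def2-SVP is -34.0 kcal/mol, a gap of 1.6 kcal/mol, inside the margin.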